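What could a forecaster see before any calculation? Structures and the bonds marked to change, and nothing else: no energy, no length, no orbital level, no charge. The step as drawn is `[N-:1]=[N+:2]=[O:3].CC(=O)N[C:5](C)=[CH2:7]>>CC(=O)N[C@@:5]1(C)[O:3][N:2]=[N:1][CH2:7]1`.

As drawn, from left to right, this step is a 1,3-dipolar cycloaddition of nitrous oxide to an alkene.

Partner A is `[N-:1]=[N+:2]=[O:3]`, which bears N1, N2 and O3, and partner B is `[CH2:7]=[C:5](C)NC(C)=O`, which bears C5 and C7. Two bonds form, O3-C5 and N1-C7, and they close a ring of five atoms made up of O3, N2, N1, C7 and C5. As drawn, O3-N2 drops to a single bond and C5-C7 drops to a single bond. C5 carries a methyl group and the amide nitrogen, and C7 is a methylene end.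

How hard should the climb be? The forecaster reasoned that nitrous oxide would be a reluctant partner. It expected the linear unit to pay heavily for bending on its way to the ring. The forecaster judged that the nitrogen on the alkene would narrow the orbital gap and lower that cost, but that a distortion penalty would remain.

Which contact should be the tighter one? The forecaster reasoned that the amide nitrogen would push density onto C7. It expected the accepting orbital of partner A to have its largest lobe on N1. The N1-C7 contact should therefore be clearly shorter at the transition state, and O3-C5 should stay well behind it.

What should the transition state look like as a whole? The forecaster reasoned that one bond would be fairly advanced while the other would still be long. It assumed that partner A would be only partly bent. The forecaster concluded that the transition state would be central.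

Now the climb itself, and with it the convention for every energy that comes next: unless the sentence names something else, read every energy as electronic energy at ωB97X-D/def2-TZVP on geometries from B3LYP-D3(BJ)/def2-SVP in the gas phase and every barrier as measured from the complex of the two partners. On the geometries optimised at B3LYP-D3(BJ)/def2-SVP, the saddle point's and those of the minima on both sides, the barrier in electronic energy above the complex of the two partners in the gas phase comes to 27.4 kcal/mol at B3LYP-D3(BJ)/def2-SVP, 31.2 kcal/mol at M06-2X/6-31G(d), 35.4 kcal/mol at M06-2X/def2-TZVP, 27.6 kcal/mol at PBE0-D3(BJ)/def2-SVP and 33.5 kcal/mol at ωB97X-D/def2-TZVP. The blind forecast of 24.0 kcal/mol for the barrier in electronic energy above the complex of the two partners at ωB97X-D/def2-TZVP//B3LYP-D3(BJ)/def2-SVP in the gas phase came out 9.5 kcal/mol too low.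

What does closing the ring bring at the far end of the path? The two minima are separated by a -4.7 kcal/mol reaction energy at ωB97X-D/def2-TZVP//B3LYP-D3(BJ)/def2-SVP in the gas phase, in electronic energy, between the minima at the two ends of the path.

Next come the frontier orbitals. Partner B brings the HOMO of partner B at -6.1 eV at B3LYP-D3(BJ)/def2-SVP, and partner A brings the LUMO of partner A at -0.5 eV at B3LYP-D3(BJ)/def2-SVP. The gap from the HOMO of partner A to the LUMO of partner B at B3LYP-D3(BJ)/def2-SVP, 9.3 eV, is larger than the gap from the HOMO of partner B to the LUMO of partner A at B3LYP-D3(BJ)/def2-SVP, 5.6 eV.

The saddle point comes next. At this point on the path the reacting atoms form a ring of five atoms. The calculation locates it with a single imaginary frequency of 462i cm-1.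

How far apart do the oxygen end and the substituted carbon stand? The path finishes with O3-C5 measuring 1.45 Å at the product end of the path, and the saddle point has O3-C5 measuring 2.24 Å at the transition state. The forecast of 2.45 Å for O3-C5 came out 0.21 Å too long.

The nitrogen end and the methylene carbon come next. The computed path finishes with N1-C7 measuring 1.46 Å at the product end of the path, and its saddle point has N1-C7 measuring 1.94 Å at the transition state. The forecast of 2.10 Å for N1-C7 came out 0.16 Å too long.

How far have the bonds come at that point? Bond orders are Wiberg bond orders in the IAO basis and charges are IAO charges, at B3LYP-D3(BJ)/def2-SVP. The two new contacts stand at an O3-C5 bond order of 0.23 at the transition state and an N1-C7 bond order of 0.49. Inside the partners, the same structure carries an O3-N2 bond order of 1.38, a C5-C7 bond order of 1.40 and an N1-N2 bond order of 2.06. O3-C5 has made 26% of its change in bond order, and N1-C7 has made 49% of its change in bond order. On average the two forming bonds stand at 37% of their change in bond order. The blind forecast that the transition state would be central does not hold: the saddle point is early.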